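`CC(=O)[N-:9][N+:6](C)=[CH2:8].C1CC1[CH:7]=[CH2:1]>>CC(=O)[N:9]1[N:6](C)[CH2:8][CH2:1][C@@H:7]1C1CC1`

`CC(=O)[N-:9][N+:6](C)=[CH2:8].C=CC[CH:7]=[CH2:1]>>C=CC[C@H:7]1[N:9](C(C)=O)[N:6](C)[CH2:8][CH2:1]1`

The two reactions shown share their class: either one, taken from left to right as drawn, is a 1,3-dipolar cycloaddition of an azomethine imine to an alkene.

Same in both: the azomethine imine on the left. C8 is a methylene end double-bonded to N6; N6 carries a methyl group and the positive charge; N9 carries the negative charge and an acetyl group. Beside it stands an alkene whose terminal methylene, C1, is double-bonded to C7. The cyclopropyl member and the allyl member each have these two molecules on the left and one molecule on the right. That right-hand molecule contains a saturated five-membered ring with two neighbouring nitrogens. Ring order, for my own reference: N9, N6, C8, C1, C7.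

New on the right: C8-C1 forms and N9-C7 forms. Then the drawn double bonds: C8-N6 drops to a single bond, and C1-C7 drops to a single bond. The formal charges on N6 and N9 are gone as well.

One group differs: C7 bears a cyclopropyl group in the cyclopropyl member, joined directly by a ring carbon, and an allyl group in the allyl member, joined by its methylene carbon. It sits directly on an atom whose bonds change, on both sides: on the left on the alkene carbon C7, on the right on the ring carbon C7, bonded to N9 and C1.

Lower means further towards the negative; at 1.0 kcal/mol or less apart, two reaction energies are too close to call; one definition serves both members: right-hand side less left-hand side, taken between the separate, relaxed molecules of the two sides; the four reaction energies are computed at B3LYP-D3(BJ)/def2-SVP for the gas phase; the same structures, optimised at B3LYP-D3(BJ)/def2-SVP, are used for both kinds of energy, and the harmonic frequencies come from that level; free energy is meant at 298.15 K, with each molecule as an ideal gas at 1 atm; two molecules end as one in both reactions: translation and rotation are given up for vibration, a loss of entropy that the free energy counts and the electronic energy does not.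

The reaction energies in electronic energy are -48.9 kcal/mol (the cyclopropyl member) and -50.2 kcal/mol (the allyl member); the difference comes to 1.3 kcal/mol, and the lower value belongs to the allyl member.

For the reaction energy in free energy the calculation returns -29.9 kcal/mol for the cyclopropyl member and -31.6 kcal/mol for the allyl member: the allyl member is lower in reaction energy by 1.7 kcal/mol.

Run the allyl member's reaction forwards and the cyclopropyl member's backwards, on paper: the energy of that exchange is the allyl member's reaction energy less the cyclopropyl member's.

Between electronic energy and free energy the shifts in reaction energy are +19.0 kcal/mol for the cyclopropyl member, +18.6 kcal/mol for the allyl member; the difference was -1.3 kcal/mol and becomes -1.7 kcal/mol: a change of 0.4 kcal/mol.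

For 288 counted pairs from 303 reactions of the class, a pair's difference changes by a median of 0.5 kcal/mol, against 18.9 kcal/mol for a reaction energy alone, both as sizes; in eight pairs out of ten the change is 0.9 kcal/mol or less; ranking is possible in electronic energy for 200 pairs: in free energy the ranking comes out the same in 175, opposite in none, too close to call in 25; this pair is one of the pairs counted for the class.

For a pair of the class that was not counted, the difference in free energy can be put equal to the one in electronic energy, a rule that is off by 0.9 kcal/mol or less eight times out of ten; of the 200 ranked pairs the ranking survives in 175; for a single reaction energy the median shift is 18.9 kcal/mol: at least twice a difference's 0.5 kcal/mol; the counts compare one setting with the other and give no verdict on the harmonic treatment.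

Held against that rule, this pair's difference changes by 0.4 kcal/mol, within the rule's 0.9 kcal/mol; the ranking is the same both times: the allyl member lies lower in electronic energy and in free energy.

How often such an estimate holds was counted on some computed cases of the class; for further cases it may hold less often.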